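`CC(C)(C(=O)C(F)(F)F)[C:5]#[CH:2].C[S:9][OH:6]`

Two bonds have to be made, C2-H6 and C5-S9, and one has to be broken, O6-H6, in the reaction `CC(C)(C(=O)C(F)(F)F)[C:5]#[CH:2].C[S:9][OH:6]>>CC(C)(C(=O)C(F)(F)F)[C:5](=[CH2:2])[S@:9](C)=[O:6]`. The alkyne `CC(C)(C(=O)C(F)(F)F)[C:5]#[CH:2]` is terminal: C2 carries its own hydrogen, and C5 is joined to a carbon that bears two methyl groups and a ketone carbonyl with a trifluoromethyl group. The sulfenic acid `C[S:9][OH:6]` has a methyl group on S9, and S9 is joined to O6, which carries H6. H6 passes from O6 to C2, and S9 attaches to C5. In the product `CC(C)(C(=O)C(F)(F)F)[C:5](=[CH2:2])[S@:9](C)=[O:6]`, C2-C5 is drawn as a double bond, where the alkyne has a triple bond, S9-O6 is drawn as a double bond, where the sulfenic acid has a single bond, and S9 is bonded to C5, to its methyl group and to O6. As drawn, from left to right, this step is a syn addition of a sulfenic acid to an alkyne over five centres, giving the vinyl sulfoxide.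

The saddle point and the minima on both sides were optimised at B3LYP-D3(BJ)/def2-SVP in gas phase; every other level named below is a single point on those same structures. Two questions are open. How high is the barrier at each level, and how far does the number differ from one level to the next? How much energy separates the two sides of the step at each level? Energies are given in electronic energy at B3LYP-D3(BJ)/def2-SVP in the gas phase, unless something else is named, and a barrier is counted from the separated molecules.

The shifts come first, each taken from the level of the geometry. Going from B3LYP-D3(BJ)/def2-SVP to B3LYP/6-31G(d)//B3LYP-D3(BJ)/def2-SVP, in electronic energy in the gas phase, raises the barrier, counted from the separated molecules, by 9.6 kcal/mol. The next two levels share one functional and differ in basis set. For the first of this pair, going from B3LYP-D3(BJ)/def2-SVP to M06-2X/6-311+G(d,p)//B3LYP-D3(BJ)/def2-SVP, in electronic energy in the gas phase, raises the barrier, counted from the separated molecules, by 9.0 kcal/mol. For the second, going from B3LYP-D3(BJ)/def2-SVP to M06-2X/def2-TZVP//B3LYP-D3(BJ)/def2-SVP, in electronic energy in the gas phase, raises the barrier, counted from the separated molecules, by 7.5 kcal/mol. The remaining two levels keep that last basis set, and each brings a functional of its own. Going from B3LYP-D3(BJ)/def2-SVP to ωB97M-V/def2-TZVP//B3LYP-D3(BJ)/def2-SVP, in electronic energy in the gas phase, raises the barrier, counted from the separated molecules, by 7.1 kcal/mol. For the other of these, going from B3LYP-D3(BJ)/def2-SVP to ωB97X-D/def2-TZVP//B3LYP-D3(BJ)/def2-SVP, in electronic energy in the gas phase, raises the barrier, counted from the separated molecules, by 7.8 kcal/mol.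

The barriers themselves stand in the same order, opening with the level of the geometry. There, the step has a barrier of 3.6 kcal/mol at B3LYP-D3(BJ)/def2-SVP in the gas phase, in electronic energy, above the separated molecules. The first single point shows a barrier of 13.2 kcal/mol at B3LYP/6-31G(d)//B3LYP-D3(BJ)/def2-SVP in the gas phase, in electronic energy, above the separated molecules. On the next one, the same saddle point carries a barrier of 12.6 kcal/mol at M06-2X/6-311+G(d,p)//B3LYP-D3(BJ)/def2-SVP in the gas phase, in electronic energy, above the separated molecules. Its partner in the pair gives a barrier of 11.1 kcal/mol at M06-2X/def2-TZVP//B3LYP-D3(BJ)/def2-SVP in the gas phase, in electronic energy, above the separated molecules. The final two single points show a barrier of 10.7 kcal/mol at ωB97M-V/def2-TZVP//B3LYP-D3(BJ)/def2-SVP in the gas phase, in electronic energy, above the separated molecules and then a barrier of 11.4 kcal/mol at ωB97X-D/def2-TZVP//B3LYP-D3(BJ)/def2-SVP in the gas phase, in electronic energy, above the separated molecules.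

Now the reaction energies, again in that order. The level of the geometry assigns the step a -30.8 kcal/mol reaction energy at B3LYP-D3(BJ)/def2-SVP in the gas phase, in electronic energy, between the separate, relaxed molecules of the two sides. The first single point has a -23.9 kcal/mol reaction energy at B3LYP/6-31G(d)//B3LYP-D3(BJ)/def2-SVP in the gas phase, in electronic energy, between the separate, relaxed molecules of the two sides. The pair that shares a functional opens with a -22.7 kcal/mol reaction energy at M06-2X/6-311+G(d,p)//B3LYP-D3(BJ)/def2-SVP in the gas phase, in electronic energy, between the separate, relaxed molecules of the two sides. Its second member has a -28.8 kcal/mol reaction energy at M06-2X/def2-TZVP//B3LYP-D3(BJ)/def2-SVP in the gas phase, in electronic energy, between the separate, relaxed molecules of the two sides. The series continues with a -31.8 kcal/mol reaction energy at ωB97M-V/def2-TZVP//B3LYP-D3(BJ)/def2-SVP in the gas phase, in electronic energy, between the separate, relaxed molecules of the two sides. It closes with a -31.2 kcal/mol reaction energy at ωB97X-D/def2-TZVP//B3LYP-D3(BJ)/def2-SVP in the gas phase, in electronic energy, between the separate, relaxed molecules of the two sides.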